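`C[O:5][C:2][CH2:3]c1cccc(C#N)c1`

Where does H3 sit at the top of its move from C3 to C2, and what does that move cost? Note to self: read the drawing before touching any numbers. The step as drawn: `C[O:5][C:2][CH2:3]c1cccc(C#N)c1>>C[O:5]/[CH:2]=[CH:3]/c1cccc(C#N)c1`

As drawn, from left to right, this step is a 1,2-shift of hydrogen in a singlet carbene.

On the left, C2 has just two neighbours: O5, which carries a methyl group, and C3. C3 holds H3, one further hydrogen and a benzene ring, and that ring bears a cyano group meta to C3. On the right, the former H3 sits on C2, while C3 keeps its other hydrogen and the ring. So one bond forms, H3-C2, and one breaks, H3-C3, and in the drawing C3-C2 rises to a double bond. O5 stays on C2 in both drawings.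

Convention for these notes: the bond orders are of Wiberg's kind, in the IAO basis and the charges are IAO charges, at B3LYP-D3(BJ)/def2-SVP. Now the open questions for the saddle point. Is H3 nearer C3 or C2 there? How far has each of its two bonds moved? What do C3-C2 and O5-C2 look like at that point? Which way does charge shift as H3 crosses?

Distances come next. H3 starts out with an H3-C3 distance of 1.11 Å at the reactant end of the path, and the optimised saddle point has 1.32 Å for H3-C2 and 1.33 Å for H3-C3 at the transition state. The other end of the path has an H3-C2 distance of 1.09 Å at the product end of the path.

Now progress along the two bonds. Here H3-C2 has covered 46% of the way to its product bond order at the transition state, and H3-C3 has covered 51% of the way to its product bond order. The two forming and breaking bonds have made 49% of their change in bond order on average. The transition state is central, and the path has a single stage. For the heavy-atom bonds at C2, the saddle point has C3-C2 with a bond order of 1.39 at the transition state and O5-C2 with a bond order of 1.22.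

Then the charge question. The moving hydrogen shows a charge of 0.12 e on H3 at the reactant end of the path and a charge of 0.24 e on H3 at the transition state. The carbon holding it at the outset shows a charge of -0.28 e on C3 at the reactant end of the path and a charge of -0.18 e on C3 at the transition state. The receiving carbon shows a charge of 0.00 e on C2 at the reactant end of the path and a charge of -0.11 e on C2 at the transition state.

Now the cost of the move. Convention for the energies: unless something else is named, barriers are counted from the reactant at its lowest located minimum and given in enthalpy, in the gas phase, at PBE0-D3(BJ)/def2-SVP//B3LYP-D3(BJ)/def2-SVP. The calculation gives a barrier of 15.0 kcal/mol at PBE0-D3(BJ)/def2-SVP//B3LYP-D3(BJ)/def2-SVP in the gas phase, in enthalpy, above the reactant at its lowest located minimum. Does a polar continuum medium move that climb? For acetonitrile, the barrier, counted from the reactant at its lowest located minimum, moves by 0.7 kcal/mol on the way from the gas phase into the SMD (solvation model based on density) continuum model of acetonitrile, at B3LYP-D3(BJ)/def2-SVP, in electronic energy: the two values count as about the same.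

Last question: where does the step end? The product comes with a -54.2 kcal/mol reaction energy at PBE0-D3(BJ)/def2-SVP//B3LYP-D3(BJ)/def2-SVP in the gas phase, in enthalpy, between the reactant and the product, each at its lowest located minimum.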